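Notes to self on one step, forecast first. The forecaster could see the structures, the bonds that change, the level, the medium and what was asked. Every number from the calculation stayed hidden from it.

The reaction as drawn, with labels on the reacting atoms: `CC[C:6]1=[CH:4][CH:8]=[CH:2]C1.c1coc(C[CH:3]=[O:1])n1>>CC[C@@:6]12C[C@@H:2]([CH:8]=[CH:4]1)[O:1][C@H:3]2Cc1ncco1`.

As drawn, from left to right, this step is a hetero-Diels-Alder reaction of a diene with a heterodienophile.

Reading the drawing, partner A is `CC[C:6]1=[CH:4][CH:8]=[CH:2]C1`, which bears C2, C4, C6 and C8, and partner B is `[O:1]=[CH:3]Cc1ncco1`, which bears O1 and C3. C6 carries the ethyl group and is a member of the five-membered ring of partner A. C3 is the aldehyde carbon of partner B, and it carries the methylene that leads to the oxazole ring. The two new bonds are C6-C3 and C2-O1. C3-O1 drops to a single bond, C6-C4 and C8-C2 each drop to a single bond, and C4-C8 rises to a double bond.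

The forecaster reasoned that a diene locked in a five-membered ring would be ready to react. It reasoned that the aldehyde would be sluggish because its carbonyl carried no strong withdrawing group and no catalyst or acid was there to polarize it. The forecaster expected that sluggish carbonyl to decide the height of the barrier. The forecaster reasoned that C3 would be the electrophilic end and C6 the more electron-rich diene terminus (probably a mistake about C6, since its ethyl group should make the far terminus, C2, the richer one), so it expected C6-C3 to be the more advanced bond. It argued that the ethyl group on C6 would stretch that bond a little. The forecaster thought the oxygen lone pairs and the polar carbonyl would make C2-O1 form later, and that it would stay the longer of the two. It judged the transition state to be central because the reaction should be moderately exothermic and both bonds should be partly formed.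

Now the calculation. The saddle point has a single imaginary frequency of 527i cm-1, and the path has a single stage. For the energies, unless the sentence names something else, read every energy as enthalpy at ωB97M-V/def2-TZVP on geometries from B3LYP-D3(BJ)/def2-SVP in the gas phase and every barrier as measured from the separated molecules.

For the step as a whole, the calculation has a -11.0 kcal/mol reaction energy in enthalpy between the separate, relaxed molecules of the two sides at ωB97M-V/def2-TZVP//B3LYP-D3(BJ)/def2-SVP in the gas phase. Next, what it costs to bring the two partners into their saddle-point shapes, and what they get back from each other. The 24.2 kcal/mol of electronic energy to distort partner A, the 18.0 kcal/mol of electronic energy to distort partner B and the electronic interaction energy of -29.4 kcal/mol between them add up to the barrier of 12.8 kcal/mol in electronic energy above the separated molecules at B3LYP-D3(BJ)/def2-SVP in the gas phase.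

Now the height of the climb. Across the levels, on the geometries optimised at B3LYP-D3(BJ)/def2-SVP, the saddle point's and those of the minima on both sides, the barrier in enthalpy above the separated molecules in the gas phase comes to 14.3 kcal/mol at B3LYP-D3(BJ)/def2-SVP, 18.3 kcal/mol at B3LYP-D3(BJ)/def2-TZVP, 16.6 kcal/mol at M06-2X/6-311+G(d,p), 14.3 kcal/mol at M06-2X/6-31G(d) and 17.6 kcal/mol at ωB97M-V/def2-TZVP. The blind forecast of 28.0 kcal/mol for the barrier in enthalpy above the separated molecules at ωB97M-V/def2-TZVP//B3LYP-D3(BJ)/def2-SVP in the gas phase was 10.4 kcal/mol too high.

On to the geometry of the forming bonds, starting on the carbon side. The optimised saddle point has a C6-C3 distance of 1.98 Å at the transition state. The forecast of 2.10 Å for C6-C3 was 0.12 Å too long, which counts as a hit.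

On the oxygen side, the same structure has a C2-O1 distance of 2.03 Å. The forecast of 2.25 Å for C2-O1 was 0.22 Å too long. For reference, the product end of the path has a C6-C3 distance of 1.58 Å at the product end of the path and a C2-O1 distance of 1.46 Å.

Then the electrons. Here by bond order is meant the Wiberg bond order in the IAO basis, by charge the IAO charge, at B3LYP-D3(BJ)/def2-SVP. For the frontier orbitals of the two partners, the gap from the HOMO of partner A to the LUMO of partner B at B3LYP-D3(BJ)/def2-SVP, 4.6 eV, is smaller than the gap from the HOMO of partner B to the LUMO of partner A at B3LYP-D3(BJ)/def2-SVP, 6.4 eV. Between the partners, partner A has given up 0.28 e of charge at the transition state, and partner B has taken up 0.28 e of charge at the transition state.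

How far have the bonds come? The saddle point carries a bond order of 0.51 for C6-C3 at the transition state and a bond order of 0.36 for C2-O1. The ring and the carbonyl carry a bond order of 1.48 for C4-C8 and a bond order of 1.39 for C3-O1. C6-C3 has covered 54% of the way to its product bond order, and C2-O1 has covered 39% of the way to its product bond order. The two forming bonds have made 46% of their change in bond order on average. The blind forecast that the transition state would be central holds: this is a central transition state.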